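`[CH:2]#[N+:1][O-:4].CN(C)[C:8]#[C:9]C`

Two bonds to make, C2-C9 and O4-C8, and no bond drawn as breaking: `[CH:2]#[N+:1][O-:4].CN(C)[C:8]#[C:9]C>>CN(C)[c:8]1[o:4][n:1][cH:2][c:9]1C`. The step drawn here, read from left to right, is a 1,3-dipolar cycloaddition of a nitrile oxide to an alkyne. The nitrile oxide `[CH:2]#[N+:1][O-:4]` carries a hydrogen on C2, a triple bond between C2 and N1, a formal positive charge on N1 and a formal negative charge on O4. The alkyne `CN(C)[C:8]#[C:9]C` has its triple bond between C8 and C9, and its two ends differ: a dimethylamino group on C8, a methyl group on C9. What is new in the product `CN(C)[c:8]1[o:4][n:1][cH:2][c:9]1C` is its five-membered ring of O4, N1, C2, C9 and C8, where O4 now bonds to C8, which bears the dimethylamino group, and C2 to C9, which bears the methyl group. The drawn product has no formal charges. Counted from the complex of the two partners: electronic energies, gas phase, geometries from B3LYP-D3(BJ)/def2-SVP throughout. Between B3LYP-D3(BJ)/def2-SVP and B3LYP-D3(BJ)/def2-TZVP this step's barrier moves by -0.3 kcal/mol: from 11.7 kcal/mol to 11.4 kcal/mol. In its class the 37 steps computed alike have a median move of +0.3 kcal/mol; the middle eight tenths reach from -0.3 kcal/mol to +0.9 kcal/mol: this step lies at the lower edge of that span. The class's median move is small, +0.3 kcal/mol, so it is the allowance that counts; the B3LYP-D3(BJ)/def2-TZVP barrier of a next step computed alike is estimated from its B3LYP-D3(BJ)/def2-SVP barrier by adding the class's median, and 0.6 kcal/mol is the allowance: eight of ten or more of the counted steps lay inside. With no median added, this step's two barriers, 11.7 kcal/mol and 11.4 kcal/mol, are 0.3 kcal/mol apart; the class's median added gives a sum of 12.0 kcal/mol, 0.6 kcal/mol away: within the allowance; for this one step adding the median widens the miss. This step belongs to the 37 steps counted.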